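Methyl, trifluoromethyl and formyl groups sit on or next to the reacting atoms of `C[N-:3][N+:9]#[C:7]C(F)(F)F.C[C:6]#[C:2]C=O>>C[n:3]1[n:9][c:7](C(F)(F)F)[c:2](C=O)[c:6]1C`. The nitrile imine `C[N-:3][N+:9]#[C:7]C(F)(F)F` carries its methyl group on N3, which bears the formal negative charge as drawn. N3 is bonded to N9, which bears the formal positive charge, and N9 is joined by a triple bond to C7. C7 carries the trifluoromethyl group. The three atoms N3, N9 and C7 make an open chain with N3 and C7 as its ends. The alkyne `C[C:6]#[C:2]C=O` has a methyl group on C6 and a formyl group on C2, so each end of the triple bond C2-C6 carries one substituent and no hydrogen. The pyrazole `C[n:3]1[n:9][c:7](C(F)(F)F)[c:2](C=O)[c:6]1C` has a ring of five atoms, which runs N3, N9, C7, C2, C6 and closes back on N3. Every ring atom except N9 bears a group. The drawn product pairs C7 with C2 and N3 with C6. The trifluoromethyl and formyl groups therefore stand on neighbouring ring carbons, and the two methyl groups stand on the neighbouring ring atoms N3 and C6. Two bonds form, C7-C2 and N3-C6, and every atom of both reactants reappears in the pyrazole. At the saddle point the reacting atoms form a ring of five atoms. The drawn structures settle what joins what and leave the height of the pass open. How high is the barrier of this step?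

Energies are electronic, at B3LYP-D3(BJ)/def2-SVP; the barrier is counted from the complex of the two partners; each number in a solvent rests on single points at the gas-phase geometries and is set against the gas phase; 0.5 kcal/mol or less counts as about the same. The calculation assigns this step a barrier of 11.9 kcal/mol in the gas phase. In acetonitrile the conductor-like model lowers the barrier by 1.8 kcal/mol and SMD lowers it by 1.8 kcal/mol. The bond C7-C2 joins the carbon with the trifluoromethyl group to the carbon with the formyl group. In toluene the conductor-like model lowers the barrier by 0.9 kcal/mol and SMD lowers it by 0.9 kcal/mol. The bond N3-C6 joins the methylated nitrogen to the methylated alkyne carbon. In the conductor-like model the barrier comes out 0.9 kcal/mol lower in acetonitrile than in toluene. Charges are IAO charges. The labelled atoms are N3, N9 and C7 of the nitrile imine and C2 and C6 of the alkyne, and the bonds that change at them are the new C7-C2 and N3-C6, the triple bonds C7-N9 and C2-C6, and N9-N3. At the transition state the labelled atoms bear 0.26 e less charge, signs aside, than at the reactant end of the path. In every 100 steps computed alike whose labelled atoms bear over 0.10 e less charge, signs aside, at the transition state, acetonitrile in the conductor-like model lowers the barrier in 31, raises it in 33 and leaves it about the same in 36: this step belongs to the 31 with the lower barrier; in SMD acetonitrile lowers this step's barrier.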